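Start with what hangs on the reacting atoms in `[CH:1]#[N+:8][NH-:6].C[C:3]#[C:2]C#N>>C[c:3]1[nH:6][n:8][cH:1][c:2]1C#N`. The first molecule, `[CH:1]#[N+:8][NH-:6]`, is a chain of three heavy atoms that carries two hydrogens and nothing else: one on C1, one on N6. C1 is triple-bonded to N8, N8 has the formal plus charge, and N6 has the formal minus charge. The second molecule, `C[C:3]#[C:2]C#N`, has a substituent at each end of its triple bond: a methyl group on C3 and a cyano group on C2. The step drawn here, read from left to right, is a 1,3-dipolar cycloaddition of a nitrile imine to an alkyne.

Keep the ends straight here. The nitrile imine has two ends, C1 and N6, with N8 in the middle, and the alkyne offers C2 and C3. In the pairing as drawn, C1 goes to C2 and N6 goes to C3, so the carbon with the cyano group is joined to the carbon with the hydrogen, and the carbon with the methyl group is joined to the nitrogen with the hydrogen. Two bonds form: C1-C2 and N6-C3. C1-N8, a triple bond in the nitrile imine, is a ring bond in the product, and so is C2-C3, the triple bond of the alkyne. N8-N6 is drawn as a single bond in the nitrile imine.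

The product, `C[c:3]1[nH:6][n:8][cH:1][c:2]1C#N`, is a neutral five-membered ring of three carbons and two adjacent nitrogens. In it, C2 bears the cyano group, C3 the methyl group, C1 and N6 one hydrogen each, and N8 no substituent at all.

Electronic energies in the gas phase, barriers from the separated molecules; both levels on geometries from B3LYP-D3(BJ)/def2-SVP. 8.7 kcal/mol at M06-2X/def2-TZVP, 7.5 kcal/mol at ωB97M-V/def2-TZVP: this step's barrier moves by -1.2 kcal/mol between the two. The 103 steps of its class computed alike show -1.5 kcal/mol in the median for that change, eight of ten between -2.1 kcal/mol and -1.1 kcal/mol: this step lies inside that span. The barrier at M06-2X/def2-TZVP with the class's median added came within 0.6 kcal/mol of the barrier at ωB97M-V/def2-TZVP in eight of ten or more of these steps: allow for as much on a next step of the class. On this step itself 8.7 kcal/mol with the median added gives 7.2 kcal/mol, 0.3 kcal/mol from the 7.5 kcal/mol at ωB97M-V/def2-TZVP: within that allowance; taken as it is, the barrier at M06-2X/def2-TZVP misses that at ωB97M-V/def2-TZVP by 1.2 kcal/mol; this step is one of the 103 steps counted.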